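`COc1ccc([C:5]2([C:2](=[O:6])[N-:8][Cl:3])CCC2)cc1`

Note for later: what "the barrier" means for this anion.

C2 is a carbonyl carbon, double-bonded to O6 and single-bonded to N8 and C5. N8 carries the formal negative charge and also holds Cl3. C5 is a quaternary ring carbon that also bears a para-methoxyphenyl group. The saturated ring in the drawing has four carbons. The whole step as drawn: `COc1ccc([C:5]2([C:2](=[O:6])[N-:8][Cl:3])CCC2)cc1>>COc1ccc([C:5]2([N:8]=[C:2]=[O:6])CCC2)cc1.[Cl-:3]`.

The step drawn here, read from left to right, is a Hofmann rearrangement of an N-haloamide anion to an isocyanate and a halide ion.

Reading across the arrow: C5-N8 forms, C5-C2 breaks, N8-Cl3 breaks, and C2-N8 rises to a double bond. Cl3 ends up as the chloride ion. So what is open for me? How high is the saddle point between the two ends? And once I have several numbers for that one saddle point, what does each of them count?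

Convention for these notes: energies are given in electronic energy at ωB97M-V/def2-TZVP//B3LYP-D3(BJ)/ma-def2-SVP (with p functions on hydrogen) in a conductor-like polarizable continuum model of water and a barrier is counted from the reactant at its lowest located minimum, unless something else is named; the geometries were optimised in that medium too. On that footing the step has a 20.6 kcal/mol barrier above the reactant at its lowest located minimum, in electronic energy at ωB97M-V/def2-TZVP//B3LYP-D3(BJ)/ma-def2-SVP (with p functions on hydrogen) in a conductor-like polarizable continuum model of water.

Now I walk through the kinds of energy, one at a time. One kind along, the step shows a 19.0 kcal/mol barrier above the reactant at its lowest located minimum, in electronic energy with zero-point energy at ωB97M-V/def2-TZVP//B3LYP-D3(BJ)/ma-def2-SVP (with p functions on hydrogen) in a conductor-like polarizable continuum model of water. Next in line comes a 19.2 kcal/mol barrier above the reactant at its lowest located minimum, in enthalpy at ωB97M-V/def2-TZVP//B3LYP-D3(BJ)/ma-def2-SVP (with p functions on hydrogen) in a conductor-like polarizable continuum model of water. Then the calculation has an 18.6 kcal/mol barrier above the reactant at its lowest located minimum, in free energy (harmonic, 1 atm) at ωB97M-V/def2-TZVP//B3LYP-D3(BJ)/ma-def2-SVP (with p functions on hydrogen) in a conductor-like polarizable continuum model of water.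

The treatment of low modes after Grimme gives each vibration an entropy between that of a harmonic oscillator and that of a free rotor, closer to the rotor the softer the vibration, while zero-point energy and enthalpy stay harmonic. With that treatment the step shows an 18.6 kcal/mol barrier above the reactant at its lowest located minimum, in free energy (low modes after Grimme, 1 atm) at ωB97M-V/def2-TZVP//B3LYP-D3(BJ)/ma-def2-SVP (with p functions on hydrogen) in a conductor-like polarizable continuum model of water.

The standard state is the last thing to vary. Back with harmonic modes, the step has an 18.6 kcal/mol barrier above the reactant at its lowest located minimum, in free energy (harmonic, 1 M) at ωB97M-V/def2-TZVP//B3LYP-D3(BJ)/ma-def2-SVP (with p functions on hydrogen) in a conductor-like polarizable continuum model of water. With the softer treatment again, the entry is an 18.6 kcal/mol barrier above the reactant at its lowest located minimum, in free energy (low modes after Grimme, 1 M) at ωB97M-V/def2-TZVP//B3LYP-D3(BJ)/ma-def2-SVP (with p functions on hydrogen) in a conductor-like polarizable continuum model of water.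

Where does the count start? This step has one reactant molecule, so there are no two partners to separate and no complex to count from. The path has a minimum of its own at its reactant end, though, and that is a second place to start. From there the step has a 20.6 kcal/mol barrier above the minimum at the reactant end of the path, in electronic energy at ωB97M-V/def2-TZVP//B3LYP-D3(BJ)/ma-def2-SVP (with p functions on hydrogen) in a conductor-like polarizable continuum model of water.

Where does the step lead? The calculation has a reaction energy that comes to -46.8 kcal/mol between the minima at the two ends of the path, in electronic energy at B3LYP-D3(BJ)/ma-def2-SVP (with p functions on hydrogen) in a conductor-like polarizable continuum model of water. The step shows a reaction energy that comes to -39.4 kcal/mol between the minima at the two ends of the path, in electronic energy at ωB97M-V/def2-TZVP//B3LYP-D3(BJ)/ma-def2-SVP (with p functions on hydrogen) in a conductor-like polarizable continuum model of water.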